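How far apart do the two reaction energies of this step lie, and which way?

Begin with the ring of atoms in which the bonds change, and read it off the reaction as drawn: `COC(=O)[C:3]1=[CH:7]C[CH:2]=[CH:8]1.C[N:1]=[CH2:6]>>COC(=O)[C:3]1=[CH:8][C@@H:2]2C[C@H:7]1[N:1](C)[CH2:6]2`.

As drawn, from left to right, this step is a hetero-Diels-Alder reaction of a diene with a heterodienophile.

The reacting atoms form a ring of six: C2, C8, C3, C7, N1 and C6. The diene `COC(=O)[C:3]1=[CH:7]C[CH:2]=[CH:8]1` supplies four of them. It is a five-membered carbon ring with its double bonds at C3-C7 and C2-C8, and a methylene carbon links C2 and C7. The ester group sits on C3, an inner carbon of the diene, and C8, the other inner carbon, carries a hydrogen. The ends of the diene, C2 and C7, carry one hydrogen each. The heterodienophile `[CH2:6]=[N:1]C` supplies the other two atoms. It is an imine with its double bond at C6-N1, a methyl group on N1 and a methylene end at C6.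

On the product side, C2-C6 is a new bond and C7-N1 is a new bond, so the nitrogen ends up on the diene end next to the ester-bearing carbon. C3-C7, C2-C8 and C6-N1 each drop to a single bond, and C8-C3 rises to a double bond. The product `COC(=O)[C:3]1=[CH:8][C@@H:2]2C[C@H:7]1[N:1](C)[CH2:6]2` is a bicyclic amine with C2 and C7 as its bridgeheads, and both are now stereocentres.

The class is one in which two molecules become one; both reaction energies are taken between the separate, relaxed molecules of the two sides, the reactant side's energy being taken off the product side's; everything here is at B3LYP-D3(BJ)/def2-SVP in the gas phase, the geometries and harmonic frequencies too; 298.15 K, every species an ideal gas at 1 atm.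

This step has an electronic reaction energy of -20.9 kcal/mol; in free energy it stands at -2.0 kcal/mol: a correction of +18.9 kcal/mol.

By itself the entropy term is +14.9 kcal/mol: of two molecules' translation and rotation only one molecule's is left in the product; zero-point energy and thermal enthalpy make up the other +4.0 kcal/mol of the correction.

Whatever the class, over 22,021 computed steps in which two molecules become one, the largest with 28 non-hydrogen atoms, around a median of +18.1 kcal/mol, four in five of the corrections lie from +16.1 kcal/mol to +19.7 kcal/mol; for a similar step of a class not counted here: add 18.1 kcal/mol to its electronic reaction energy; margin 2.0 kcal/mol. That margin comes from the classes counted, most of them cycloadditions, and does not hold for every class: many steps that join two molecules add only about 15 kcal/mol.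

Within the class, over 648 counted steps, the correction has its median at +18.7 kcal/mol; +17.1 kcal/mol to +19.4 kcal/mol holds four of five; this step lies inside that range.

On a further step of the class the estimate of the reaction energy in free energy is its electronic reaction energy plus 18.7 kcal/mol, give or take 1.6 kcal/mol, that range's farthest reach from its median; the two margins come from how far the corrections scatter; the error of the level itself is in neither.

Worked on this step, the rule by the count of molecules gives -2.8 kcal/mol; computed: -2.0 kcal/mol; 0.8 kcal/mol apart, inside the count's margin of 2.0 kcal/mol.

Worked with the class's median, -20.9 kcal/mol plus 18.7 kcal/mol comes to -2.2 kcal/mol, 0.2 kcal/mol from the computed -2.0 kcal/mol, inside the class's margin of 1.6 kcal/mol; on this step the class's rule is the closer of the two.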